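`COC(=O)C[C:6]1=[N:7][C@H:1](C)[CH2:5]1>>COC(=O)C[C:6](/[N:7]=[CH:1]/C)=[CH2:5]`

`C[C@@H:1]1[CH2:5][C:6](CC#N)=[N:7]1>>C/[CH:1]=[N:7]/[C:6](CC#N)=[CH2:5]`

The two reactions shown share their class: either one, taken from left to right as drawn, is a four-electron ring opening of a 1-azetine.

The single change between the two reactions is the group on C6: the (methoxycarbonyl)methyl member carries a methylene linked to a methyl ester there, the cyanomethyl member a methylene linked to a cyano group. On the left-hand side of each reaction stands a four-membered ring of C1, C5, C6 and N7. On the right-hand side stands an open chain in which these four atoms are linked in the row C5, C6, N7, C1, with C5 as a terminal methylene. In both members the C5-C1 bond breaks, so the ring is gone. C5-C6 rises to a double bond, N7-C1 rises to a double bond, and C6-N7 drops to a single bond. The changed group sits on C6 on both sides, directly on an atom whose bonds change: on the left-hand side C6 is a ring atom, and on the right-hand side it is the inner carbon of the new double bond to C5, bonded to N7. The ester carbon or the cyano carbon is attached to the group's methylene, one atom removed from C6.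

The four numbers rest on the structures optimised at B3LYP-D3(BJ)/def2-SVP, on which the harmonic frequencies are computed at the same level; lower means further towards the negative; at 1.0 kcal/mol or less apart, two reaction energies are too close to call; the level B3LYP-D3(BJ)/def2-SVP and the gas phase are common to the four reaction energies; a reaction energy is, for both members, the difference between the reactant and the product, each at its lowest located minimum, left-hand side subtracted from right-hand side; free energy is meant at 298.15 K, with each molecule as an ideal gas at 1 atm. The (methoxycarbonyl)methyl member has a reaction energy of -6.6 kcal/mol in electronic energy, the cyanomethyl member one of -7.5 kcal/mol; the two differ by 0.9 kcal/mol: too close to call. In free energy, -7.4 kcal/mol is computed as the reaction energy of the (methoxycarbonyl)methyl member, -9.0 kcal/mol as that of the cyanomethyl member; the cyanomethyl member's reaction energy is the lower of the two, by 1.6 kcal/mol. The difference, the cyanomethyl member's reaction energy less the (methoxycarbonyl)methyl member's, is what a formal exchange would cost or give: the cyanomethyl member's reaction forwards together with the (methoxycarbonyl)methyl member's backwards. The step from electronic energy to free energy changes the reaction energy of the (methoxycarbonyl)methyl member by -0.8 kcal/mol and that of the cyanomethyl member by -1.5 kcal/mol; with its sign, the difference is -0.9 kcal/mol before and -1.6 kcal/mol after the change, 0.7 kcal/mol apart. In this class, where 313 pairs of 264 reactions are counted, signs aside, the median is 1.5 kcal/mol for a reaction energy's shift and 0.4 kcal/mol for a difference's change, and 1.0 kcal/mol bounds the change in eight pairs out of ten; a lower member is named in electronic energy in 232 pairs; in free energy that member stays lower in 198, gives way in none, and the call is too close in 34; the pairs counted for the class include this pair. Looking ahead to the next pair of this class, no correction is applied: the difference in electronic energy is taken over in free energy, and eight times out of ten that misses by 1.0 kcal/mol or less; of the 232 ranked pairs the ranking survives in 198; single reaction energies are shifted at least twice as much, 1.5 kcal/mol against 0.4 kcal/mol in the median; whether the harmonic treatment is right in itself, these counts do not say. In this pair the difference changes by 0.7 kcal/mol, within the rule's 1.0 kcal/mol; no ranking can be given in electronic energy; in free energy the cyanomethyl member is the lower.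

How often such an estimate holds was counted on some computed cases of the class; for further cases it may hold less often.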